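`C=C(C)c1cc2cc([C:2](C)=[O:4])c(OC)cc2o1.[IrH+:7]<-1<-2<-3<-45(<-[c]6(C)[c]1([c-]4(C)[c]2([c]63C)C)C)<-[NH:1](CC[O:3]5)C`

Dear colleague, the benzofuran core stays the same on both sides of this step, with its methoxy group on the benzene ring and its isopropenyl group on the furan ring. C2 keeps its methyl group and its bond to that benzene ring. On the metal side, Ir7 keeps its ring of methylated carbons, and O3 and N1 stay joined through an ethylene chain, with a methyl group on N1.

Read the step in its drawn order, ketone and metal complex first, secondary alcohol and metal complex last: `C=C(C)c1cc2cc([C:2](C)=[O:4])c(OC)cc2o1.[IrH+:7]<-1<-2<-3<-45(<-[c]6(C)[c]1([c-]4(C)[c]2([c]63C)C)C)<-[NH:1](CC[O:3]5)C>>C=C(C)c1cc2cc([C@@H:2](C)[OH:4])c(OC)cc2o1.[Ir+:7]<-1<-2<-3<-45(<-[c-]6(C)[c]4(C)[c]3(C)[c]1(C)[c]62C)[O:3]CC[N:1]5C`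

The step is the reduction of a carbonyl group by an iridium hydride and the amine bound beside it. An arrow marks a ligand atom that lends electrons to the metal, and arrows from neighbouring carbons stand together for one side-on hold. The neural network potential OrbMol v2 produced the energies and structures. At the start Ir7 carries pentamethylcyclopentadienyl and an amino alkoxide. The whole is neutral, as the charges drawn on the metal and on its ring cancel. The ketone has O4 as its oxygen and sits on the benzene ring beside the methoxy group. By the drawing, C2-H7 and O4-H1 form while Ir7-H7 and N1-H1 break. C2 ends as a stereocentre carrying methyl, aryl, O4 and the former H7, drawn as a single configuration. This is a single step of the cycle, from a complex treated as formed. At the start and at the end the two molecules make up one complex.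

The drawing leaves some things open. How do the ketone and the metal complex sit against each other? How far has each travelling hydrogen got at the transition state? What does the climb cost, and where does the end sit against the start?

In the arrangement computed, the aromatic ring on C2 faces the ring ligand of Ir7. Follow the travelling hydrogens first. Ir7-H7 is 1.60 Å at the start and 1.92 Å at the saddle point. N1-H1 is 1.02 Å at the start and 1.12 Å at the transition state. At the transition state the hydride lies nearer to carbon than to the metal but still bridges both, and the proton is on the move. At the saddle point the angle Ir7-H7-C2 comes to 153°, and the angle N1-H1-O4 measures 170° in the transition state. No length is given for O4-H1 at the saddle point, where the method is less certain. C2-H7 goes from 1.24 Å at the saddle point to 1.10 Å at the end. At the end O4-H1 reads 0.98 Å.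

Now the heavy atoms around them. O4-C2 goes from 1.22 Å through 1.32 Å at the transition state to 1.41 Å. Ir7-N1 passes from 2.16 Å at the start to 2.10 Å at the saddle point and to 1.96 Å at the end. At the start Ir7-O3 is 2.06 Å, at the saddle point 2.01 Å, at the end 1.96 Å.

Then the energies. OrbMol v2 imitates ωB97M-V/def2-TZVPD; a small network trained at this level on similar steps corrected its electronic energies. Zero-point energy is left out of the electronic energies, while a hydrogen moves in this step. Energies are gas-phase electronic energy, measured from the starting minimum. The step takes a climb of 19.9 kcal/mol to the saddle point. The start is one located arrangement of the partners, in one conformer, which need not be the lowest. The end minus the start is -0.7 kcal/mol, too little to call one the lower.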